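What does it cost to run `CC[N:7](/[CH:9]=[N:2]/C1CC1)[C:8](C)=O>>CC/[N:7]=[CH:9]/[N:2](C1CC1)[C:8](C)=O`, and what does the top of that path look like?

Let us take it slowly, the way somebody would who has only the structures. On seeing the two structures, the forecaster reasoned that reactant and product were essentially the same kind of molecule, with the acetyl group swapped between a nitrogen bearing ethyl and a nitrogen bearing cyclopropyl.

As drawn, from left to right, this step is a 1,3-shift of an acyl group between the two nitrogens of an amidine.

Read the drawing with me. In the reactant, N7 carries the ethyl group and the acetyl group, and a single bond joins it to C9. C9 carries one hydrogen and is double-bonded to N2, which carries the cyclopropyl ring. In the product, the acetyl group stands on N2, N7 keeps its ethyl group, and the double bond lies between N7 and C9. So C8-N2 forms and C8-N7 breaks, while N7-C9 rises to a double bond and C9-N2 drops to a single bond.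

Now follow the forecast from there. The forecaster pictured C8 bridging N7 and N2 in a compact cyclic transition state. The forecaster expected the lone pair on N2 to be a reasonable nucleophile toward the amide carbonyl. The forecaster reasoned that the conjugation of the amidine should let an electron pair flow from N2 through C9 to N7 as C8-N7 lengthened (mistaking the direction, which is from N7 through C9 to N2), and that this would keep the cost in bounds. The forecaster argued that the pinched geometry and the amide character lost at the top should push the other way, and it reasoned that the barrier would be the balance of these costs. Because the two ends differ only in ethyl and cyclopropyl, the forecaster concluded that the transition state should sit close to the midpoint. The forecaster expected C8-N2 and C8-N7 to have similar lengths at that point. It reasoned that the cyclopropyl group should withdraw slightly from N2, and it thought C8-N2 would come out a touch longer than C8-N7.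

Now we can turn to the calculation, one question at a time. Start with the top of the path, a saddle point with a single imaginary frequency of 319i cm-1.

Next comes the height of that saddle point. What follows is electronic energy at ωB97M-V/def2-TZVP on geometries from B3LYP-D3(BJ)/def2-SVP in the gas phase, with each barrier counted from the minimum at the reactant end of the path, wherever nothing else is named. With the saddle point and the minima on both sides kept as optimised at B3LYP-D3(BJ)/def2-SVP, the barrier in electronic energy above the minimum at the reactant end of the path in the gas phase comes to 40.1 kcal/mol at B3LYP-D3(BJ)/def2-SVP, 40.8 kcal/mol at B3LYP/6-31G(d), 42.1 kcal/mol at M06-2X/def2-TZVP, 39.5 kcal/mol at ωB97X-D/def2-TZVP and 40.2 kcal/mol at ωB97M-V/def2-TZVP. The blind forecast of 28.0 kcal/mol for the barrier in electronic energy above the minimum at the reactant end of the path at ωB97M-V/def2-TZVP//B3LYP-D3(BJ)/def2-SVP in the gas phase came out 12.2 kcal/mol too low.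

How do the two ends of the path compare? The computed minima give a reaction energy of 6.7 kcal/mol in electronic energy between the minima at the two ends of the path at ωB97M-V/def2-TZVP//B3LYP-D3(BJ)/def2-SVP in the gas phase.

Now take the bond that breaks. The path opens with C8-N7 measuring 1.41 Å at the reactant end of the path and reaches C8-N7 measuring 1.73 Å at the transition state. On this distance, the forecast of 1.88 Å for C8-N7 came out 0.15 Å too long, which counts as a hit.

Then look at the other side of the acetyl carbon. The saddle point has C8-N2 measuring 1.75 Å, and the path closes with C8-N2 measuring 1.41 Å at the product end of the path. The blind forecast of 1.95 Å for C8-N2 at the transition state came out 0.20 Å too long. Set side by side, C8-N2 at the transition state, 1.75 Å, and C8-N7, 1.73 Å, are about the same.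

Charges and bond orders are the next thing to read, and charges are IAO charges and bond orders are Wiberg bond orders in the IAO basis, at B3LYP-D3(BJ)/def2-SVP. The nitrogen that loses the acetyl group shows N7 with a charge of -0.17 e at the reactant end of the path, then N7 with a charge of -0.24 e at the transition state. For the receiving nitrogen, the values are N2 with a charge of -0.32 e at the reactant end of the path and N2 with a charge of -0.24 e at the transition state. The acetyl carbon itself has C8 with a charge of 0.43 e at the reactant end of the path, then C8 with a charge of 0.45 e at the transition state.

At the saddle point, the optimised structure has C8-N2 with a bond order of 0.56 and C8-N7 with a bond order of 0.58. Within the amidine core, the calculation finds N7-C9 with a bond order of 1.45 and C9-N2 with a bond order of 1.45.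

That leaves the question of how far each bond has come. C8-N2 stands at 50% of its change in bond order, and C8-N7 stands at 48% of its change in bond order. On average the two forming and breaking bonds stand at 49% of their change in bond order. As for the position of the saddle point along the path, the blind forecast that the transition state would be central holds: the transition state is central.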